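Reading the drawing before any numbers: `c1ccc([N+:8](=[CH2:6])[O-:5])cc1.c1coc(C[C:7]#[CH:4])n1>>c1ccc([N:8]2[CH2:6][C:7](Cc3ncco3)=[CH:4][O:5]2)cc1`. On the nitrone side, C6 and O5 both sit on N8. On the alkyne side, C7 carries the methylene that links it to the oxazole ring, and C4 carries a hydrogen. Two bonds form, C6-C7 and O5-C4, and the drawn product has a five-membered ring. The alkyne `C#CCc1ncco1` is common to both reactions.

The one change is the group on N8. The phenyl nitrone `[CH2:6]=[N+:8]([O-:5])c1ccccc1` has a benzene ring bonded straight to N8. The other nitrone, `[CH2:6]=[N+:8]([O-:5])CC(=O)OC`, has the (methoxycarbonyl)methyl group there, with a saturated carbon between N8 and the ester. So the change sits on the atom next to C6 and O5, and N8 itself takes part in neither new bond.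

From the structures, the forecaster reasoned that the phenyl ring would be conjugated with the nitrone and would stabilise the separated molecule. It expected that conjugation to be largely lost at the transition state as N8 began to pyramidalise. It reasoned that this loss would be paid back in the barrier. Across its saturated carbon, the ester should have no conjugation to lose. Its inductive pull was thought to be a mild effect. The forecaster expected the (methoxycarbonyl)methyl member to have the lower barrier by a definite gap.

Energies are given in electronic energy at ωB97M-V/def2-TZVP//B3LYP-D3(BJ)/def2-SVP in the gas phase and a barrier is counted from the separated molecules, unless something else is named. The blind forecast that the (methoxycarbonyl)methyl member would have the lower barrier does not hold: the barrier in electronic energy above the separated molecules at ωB97M-V/def2-TZVP//B3LYP-D3(BJ)/def2-SVP in the gas phase for the phenyl member, 8.2 kcal/mol, is lower than that for the (methoxycarbonyl)methyl member, 10.3 kcal/mol. On the size of the gap, the blind forecast of 2.0 kcal/mol for the gap by which the (methoxycarbonyl)methyl member would lie below the other, both barriers taken in electronic energy above the separated molecules at ωB97M-V/def2-TZVP//B3LYP-D3(BJ)/def2-SVP in the gas phase, came out 4.1 kcal/mol too large. Note to self, member against member: the barrier in electronic energy above the separated molecules at ωB97M-V/def2-TZVP//B3LYP-D3(BJ)/def2-SVP in the gas phase of the (methoxycarbonyl)methyl member lies 2.1 kcal/mol above that of the phenyl member.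

Now the two transition states, bond by bond. The charges are IAO charges and the bond orders are of Wiberg's kind, in the IAO basis, at B3LYP-D3(BJ)/def2-SVP. C6 is the carbon bonded to N8, and the place to start is its new bond. C6-C7 at the transition state of the (methoxycarbonyl)methyl member, 2.23 Å, is longer than that bond at the transition state of the phenyl member, 2.18 Å. O5 is the other atom on N8, and its new bond is the one to look at now. O5-C4 at the transition state of the phenyl member, 2.16 Å, is longer than that bond at the transition state of the (methoxycarbonyl)methyl member, 2.12 Å. For the ester member alone, C6-C7 and O5-C4 are about equally far along at the transition state of the (methoxycarbonyl)methyl member. As for position along the path, the transition state is early in both members. Turning to the reacting atoms, the two members are about the same in the charge on C6, the charge on O5, the charge on C7 and the charge on C4, all at the transition state.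

The step ends at `C1=C(Cc2ncco2)CN(c2ccccc2)O1` for the phenyl member and at `COC(=O)CN1CC(Cc2ncco2)=CO1` for the other. At that end of the path, the reaction energy in electronic energy between the separate, relaxed molecules of the two sides at ωB97M-V/def2-TZVP//B3LYP-D3(BJ)/def2-SVP in the gas phase for the (methoxycarbonyl)methyl member, -55.3 kcal/mol, is lower than that for the phenyl member, -54.2 kcal/mol. Also worth filing: the barrier in electronic energy above the separated molecules at B3LYP-D3(BJ)/def2-SVP in the gas phase for the phenyl member, 2.4 kcal/mol, and that for the (methoxycarbonyl)methyl member, 3.1 kcal/mol, are about the same.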